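Study notes, azide and alkyne step. Reactant end of the path: two separate molecules. On one side the azide `COC(=O)[N:7]=[N+:3]=[N-:5]`, on the other the terminal alkyne `FC(F)C[C:4]#[CH:9]`. Writing the whole thing out once, so that every label has a home: `COC(=O)[N:7]=[N+:3]=[N-:5].FC(F)C[C:4]#[CH:9]>>COC(=O)[n:7]1[n:3][n:5][cH:9][c:4]1CC(F)F`.

As drawn, from left to right, this step is a 1,3-dipolar cycloaddition of an azide to an alkyne.

Read the azide. N7 is the nitrogen bonded to the carbonyl carbon of the methyl ester group, N3 is the middle nitrogen with the formal plus charge, and N5 is the outer nitrogen with the formal minus charge. Now the alkyne. C9 is the end carbon and holds the one hydrogen of the triple bond, while C4 holds the methylene group of the difluoroethyl chain.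

Now the right side of the arrow, the drawn product `COC(=O)[n:7]1[n:3][n:5][cH:9][c:4]1CC(F)F`. Two bonds form: N7-C4 and N5-C9. Walking round the product from N7, one meets N3, N5, C9 and C4, and then N7 again. That ring has five members, three nitrogens and two carbons. The ester group stays on N7, the chain stays on C4 and the hydrogen stays on C9, so the two substituents sit on neighbouring ring atoms. Three bonds already present are drawn differently on the two sides: C4-C9 is a triple bond on the left of the arrow and a ring bond on the right, and N7-N3 and N3-N5 are each drawn double on the left and as a ring bond on the right.

Conventions for everything below: energies are given in electronic energy at B3LYP-D3(BJ)/def2-SVP in the gas phase and a barrier is counted from the complex of the two partners, unless something else is named. Also, the bond orders are of Wiberg's kind, in the IAO basis and the charges are IAO charges.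

With the atoms named, on to the path. Where along it does the transition state lie? The transition state lies at 31% of the stretch of the path in which the bonds change. How high does it stand? The climb comes out as a barrier of 19.3 kcal/mol at B3LYP-D3(BJ)/def2-SVP in the gas phase, in electronic energy, above the complex of the two partners. Right beside it stands a barrier of 24.1 kcal/mol at ωB97M-V/def2-TZVP//B3LYP-D3(BJ)/def2-SVP in the gas phase, in electronic energy, above the complex of the two partners. How far have the two forming bonds come at the transition state? The two forming bonds have made 23% of their change in bond order at the transition state, on average: by that measure (under 40% early, over 60% late) it is early; where it lies on the way, in per cent of the stretch, is another measure. The path runs in one stage.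

On to the atoms of the new ring. Watch N7 against C4 and N5 against C9. At 50% of the stretch of the path in which the bonds change, the electronic energy at B3LYP-D3(BJ)/def2-SVP in the gas phase is 13.4 kcal/mol above the complex of the two partners, with N7-C4 at 2.11 Å (bond order 0.44), N5-C9 at 1.83 Å (0.66).

Stay with the same two pairs, N7 with C4 and N5 with C9. At 98% of that stretch the energy is -45.3 kcal/mol, with N7-C4 at 1.52 Å (bond order 1.08), N5-C9 at 1.39 Å (1.25).

The path goes on beyond the point at 98% of that stretch: the energy there is still 15.8 kcal/mol above the minimum at the product end of the path. The calculation gives a reaction energy of -61.1 kcal/mol at B3LYP-D3(BJ)/def2-SVP in the gas phase, in electronic energy, between the minima at the two ends of the path.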